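`C=[C:3]([C:9](=O)O)[C:6](N)=[O:4]`

Read the structures from the alkene outward: C3 is an alkene carbon with a methylene end on its double bond, and it carries two carbonyl carbons, C9 of a carboxylic acid group and C6 of a primary amide, as drawn in `C=[C:3]([C:9](=O)O)[C:6](N)=[O:4]>>C=[C:3]=[C:6](N)[O:4][C:9](=O)O`. In this step, as in every member of its class, a carbon-oxygen bond forms, a carbon-carbon bond breaks, a carbon-carbon single bond becomes a double bond and a carbon-oxygen double bond becomes a single bond; the members are steps that start from one molecule, all from two public data sets and recomputed here. Of a structure only the changing bonds, and which of them have an atom in common, decide on membership; 10 non-hydrogen atoms is the largest member's size. The starting molecule, `C=[C:3]([C:6](N)=[O:4])[C:9](=O)O`, is a substituted acrylic acid with both carbonyl groups on one alkene carbon. C3 holds no hydrogen. C6 bears an amino group and its carbonyl oxygen, O4, while C9 bears a carbonyl oxygen and a hydroxyl group. O4 and C9 stand three bonds apart as drawn, along the path O4, C6, C3, C9. In this one step the new C9-O4 bond forms and C9-C3 breaks. C6-C3 rises to a double bond, and C6-O4 drops to a single bond. At the saddle point the reacting atoms C3, C6, O4 and C9 form a ring of four atoms. The product, `C=[C:3]=[C:6](N)[O:4][C:9](=O)O`, is an allene: C3 now has a double bond on each side, to the methylene carbon and to C6. O4 bridges C6 and C9, and C9 now bears three oxygens, as a monoester of carbonic acid. Both barriers count from the minimum at the reactant end of the path, at B3LYP-D3(BJ)/def2-SVP, with geometries and harmonic frequencies of that level, as an ideal gas at 298.15 K and 1 atm; in this class one molecule passes through the saddle point. A free energy of activation holds more than the electronic barrier: the changes in zero-point energy and thermal enthalpy, and the entropy change times minus the temperature. In electronic energy the barrier is 67.8 kcal/mol, in free energy 66.5 kcal/mol: this step's correction comes to -1.3 kcal/mol. Counted over 244 of the class's steps, the correction has a median of -1.8 kcal/mol; the middle four fifths reach from -3.2 kcal/mol to -0.4 kcal/mol; the step told here lies inside that range. The rule to carry over: electronic barrier less 1.8 kcal/mol gives the barrier in free energy, within 1.4 kcal/mol for at least four in five counted steps. Here: 67.8 kcal/mol less 1.8 kcal/mol leaves 66.0 kcal/mol, against 66.5 kcal/mol computed: 0.5 kcal/mol apart, inside the margin.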